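Two bonds have to be made in `COC(=O)[C:6](C#N)=[N+:5]=[N-:1].[CH2:2]=[S:9]>>COC(=O)[C@:6]1(C#N)[N:5]=[N:1][CH2:2][S:9]1`: C6-S9 and N1-C2. The drawing shows no bond lost outright, but C6-N5 drops to a single bond and S9-C2 drops to a single bond. The step drawn here, read from left to right, is a 1,3-dipolar cycloaddition of a diazo compound to a thiocarbonyl group.

Take the partners one at a time, the way you read them off the page. The diazo compound `COC(=O)[C:6](C#N)=[N+:5]=[N-:1]` carries an ester group and a cyano group on C6. Its nitrogen chain runs from C6 through N5, which has the positive formal charge, to N1 at the tip, which has the negative one. The thiocarbonyl partner `[CH2:2]=[S:9]` is the smallest of its kind: a methylene carbon, C2, double-bonded to S9.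

C6 ends up joined to S9 and N1 ends up joined to C2, so a ring closes. The product `COC(=O)[C@:6]1(C#N)[N:5]=[N:1][CH2:2][S:9]1` has a five-membered ring of C6, N5, N1, C2 and S9, with N5 and N1 joined by a double bond. C6 keeps both of its groups, and S9 stands between C6 and C2. That much comes from the drawing, and the distances and energies have to come from the calculation.

In the computed transition state the reacting atoms form a ring of five atoms, and the ester is s-cis, with its carbonyl oxygen on the same side of its bond to C6 as the double bond C6-N5. The setting, unless another is named: electronic energy, B3LYP-D3(BJ)/def2-SVP, the gas phase, with a barrier measured from the complex of the two partners. Charges are IAO charges and bond orders are Wiberg bond orders in the IAO basis.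

How far apart are C6 and S9, and N1 and C2, near the start of the stretch that matters? The point at 4% of the stretch of the path in which the bonds change has an electronic energy at B3LYP-D3(BJ)/def2-SVP in the gas phase of 4.5 kcal/mol above the complex of the two partners, with 2.86 Å for C6-S9 (bond order 0.05), 2.69 Å for N1-C2 (0.06).

How high is the barrier for this step? The calculation puts it at a barrier of 12.1 kcal/mol in electronic energy above the complex of the two partners at B3LYP-D3(BJ)/def2-SVP in the gas phase. Right beside it stands a barrier of 14.4 kcal/mol in electronic energy above the complex of the two partners at ωB97M-V/def2-TZVP//B3LYP-D3(BJ)/def2-SVP in the gas phase.

How far have the two forming bonds come at the transition state? Early or late is judged here by the bond orders: on average the two forming bonds have come 36% of their way at the transition state (early under 40%, late over 60%), which makes it early; the place on the way, in per cent of the stretch, is a second measure. The path runs in one stage.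

Where does the transition state lie along the stretch? 49% of the stretch of the path in which the bonds change lies before the transition state. The atoms to look at now are C6 and S9, then N1 and C2. The point at 50% of the stretch of the path in which the bonds change has an electronic energy at B3LYP-D3(BJ)/def2-SVP in the gas phase of 12.1 kcal/mol above the complex of the two partners, with 2.46 Å for C6-S9 (bond order 0.33), 2.07 Å for N1-C2 (0.42).

At 50% of that stretch the path is not yet at its end: the energy there lies 27.0 kcal/mol above the minimum at the product end of the path. The step as a whole comes out with a reaction energy that comes to -14.9 kcal/mol in electronic energy between the minima at the two ends of the path at B3LYP-D3(BJ)/def2-SVP in the gas phase. On the same geometries the more reliable ωB97M-V/def2-TZVP gives this step a reaction energy of -22.4 kcal/mol.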